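The forecaster pictured a single event on seeing `O=[C:6]1[O:7][C@@H:3]2[CH:9]=[CH:2][C@@:4]1(C(F)(F)F)[CH:10]=[C:8]2Br>>O=[C:6]=[O:7].FC(F)(F)[c:4]1[cH:2][cH:9][cH:3][c:8](Br)[cH:10]1`. The bridged lactone would give up carbon dioxide in that event, and the remaining ring would become a benzene ring.

As drawn, from left to right, this step is a retro-Diels-Alder loss of carbon dioxide from the bicyclic adduct of a 2-pyrone and an alkyne.

What does the drawing itself settle? The carbon ring of the reactant has six atoms, and a lactone bridge spans it. C4 carries the trifluoromethyl group and C8 carries the bromine. The bridge runs from C4 through the carbonyl carbon C6 and the oxygen O7 to C3. Two bonds break, C4-C6 and C3-O7. The drawn products are carbon dioxide and a benzene ring bearing the trifluoromethyl group and the bromine.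

Where on the path would the transition state lie? The forecaster reasoned that carbon dioxide and a benzene ring should make a very stable pair of products. It concluded that the step should be strongly exothermic and that the transition state should come early.

How far would each breaking bond be stretched there? The forecaster reasoned that stretching C3-O7 would put negative charge on the oxygen and positive charge at C3. It reasoned that stretching C4-C6 would instead place negative character at C4, which the trifluoromethyl group should stabilise. The forecaster argued that a carbon-carbon bond in a lactone should be softer toward this cleavage than a carbon-oxygen bond. It expected C4-C6 to be the more stretched of the two at the transition state.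

How high would the barrier be? The forecaster expected the benzene ring that starts to build up at the transition state to make the step easier. It also thought that two bonds still had to be broken with little help from a neutral carboxylate fragment. The forecaster concluded with a single figure for the barrier.

What does the calculation put in place of these thoughts? The computed path has one saddle point, with a single imaginary frequency of 626i cm-1. Along the path the bonds change in one stage.

Which bonds carry the motion across that saddle point? C4-C6 makes up 48% of the stretching of the two breaking bonds in the imaginary mode, and C3-O7 makes up 52% of the stretching of the two breaking bonds in the imaginary mode.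

Take the carbon-carbon bond. The optimised structures show C4-C6 measuring 1.56 Å at the reactant end of the path and C4-C6 measuring 1.82 Å at the transition state. The forecast of 2.22 Å for C4-C6 is 0.40 Å longer than the calculated value.

What of the carbon-oxygen bond? Here the computed path has C3-O7 measuring 1.46 Å at the reactant end of the path and C3-O7 measuring 1.89 Å at the transition state. The forecast of 2.00 Å for C3-O7 is 0.11 Å longer than the calculated value and counts as a hit. The forecast that C4-C6 would be the more stretched of the two bonds does not hold: C3-O7 is stretched further.

The remaining bonds need a measure other than length. Charges are IAO charges and bond orders are Wiberg bond orders in the IAO basis, at B3LYP-D3(BJ)/def2-SVP. The ring bonds at C4 show C4-C2 with a bond order of 1.10 at the transition state and C4-C10 with a bond order of 1.09. Those at C3 show C9-C3 with a bond order of 1.16 and C3-C8 with a bond order of 1.14. The two drawn double bonds of the ring show C2-C9 with a bond order of 1.71 and C10-C8 with a bond order of 1.68. In the departing fragment the calculation has O7-C6 with a bond order of 1.42.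

How far has the step come at the saddle point? The two breaking bonds show C4-C6 with a bond order of 0.58 and C3-O7 with a bond order of 0.46. C4-C6 has covered 34% of the way to its product bond order, and C3-O7 has covered 48% of the way to its product bond order. On average the two breaking bonds stand at 41% of their change in bond order. The blind forecast that the transition state would be early does not hold: this is a central transition state.

That leaves the energies. The level is ωB97M-V/def2-TZVP//B3LYP-D3(BJ)/def2-SVP in the gas phase and the energies are given in enthalpy, unless something else is named; a barrier is counted from the reactant at its lowest located minimum.

How much energy separates the two sides of the step? The calculation gives a -48.0 kcal/mol reaction energy in enthalpy between the separate, relaxed molecules of the two sides at ωB97M-V/def2-TZVP//B3LYP-D3(BJ)/def2-SVP in the gas phase.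

What does a surrounding continuum do to the barrier? Going from the gas phase to the SMD (solvation model based on density) continuum model of acetonitrile at B3LYP-D3(BJ)/def2-SVP, in electronic energy, moves the barrier, counted from the reactant at its lowest located minimum, by 0.7 kcal/mol, which counts as about the same. Going from the gas phase to the SMD (solvation model based on density) continuum model of toluene at B3LYP-D3(BJ)/def2-SVP, in electronic energy, moves the barrier, counted from the reactant at its lowest located minimum, by 0.3 kcal/mol, which counts as about the same.

And how high is the barrier itself? The barrier in enthalpy above the reactant at its lowest located minimum in the gas phase, always with the saddle point and the minima on both sides as optimised at B3LYP-D3(BJ)/def2-SVP, comes to 14.0 kcal/mol at B3LYP-D3(BJ)/def2-SVP, 13.3 kcal/mol at B3LYP/6-31G(d), 19.0 kcal/mol at M06-2X/def2-TZVP, 16.4 kcal/mol at PBE0-D3(BJ)/def2-TZVP and 18.7 kcal/mol at ωB97M-V/def2-TZVP. The blind forecast of 24.0 kcal/mol for the barrier in enthalpy above the reactant at its lowest located minimum at ωB97M-V/def2-TZVP//B3LYP-D3(BJ)/def2-SVP in the gas phase lies 5.3 kcal/mol over the calculated value.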